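What is the barrier of the step between a trifluoromethyl alkyne and boron trichloride, and what margin belongs on a further step of its class? The alkyne `[CH:6]#[C:9]C(F)(F)F` has two reacting carbons joined by a triple bond: C9 carries the trifluoromethyl group, and C6, the terminal carbon, carries one hydrogen. Its partner `Cl[B:2](Cl)[Cl:5]` has the boron atom B2 bonded to three chlorine atoms, one of which is labelled Cl5. Neither molecule carries a formal charge. The step as drawn is `FC(F)(F)[C:9]#[CH:6].Cl[B:2](Cl)[Cl:5]>>FC(F)(F)/[C:9](=[CH:6]/[B:2](Cl)Cl)[Cl:5]`. The step drawn here, read from left to right, is a haloboration of an alkyne, boron and the halogen adding to one side over four centres. Two bonds form and one breaks. C6-B2 forms, joining the boron atom to the terminal carbon. C9-Cl5 forms, joining the labelled chlorine to the carbon with the trifluoromethyl group. B2-Cl5 breaks. C6-C9 drops from a triple to a double bond. The two molecules become the single alkene `FC(F)(F)/[C:9]([Cl:5])=[CH:6]/[B:2](Cl)Cl`, in which C6 bears B2 and its hydrogen, C9 bears Cl5 and the trifluoromethyl group, and B2 bears two chlorine atoms beside C6. The drawing places B2 and Cl5 on the same side of the C6-C9 double bond, with the trifluoromethyl group across from B2. Both barriers count from the separated molecules, at B3LYP-D3(BJ)/def2-SVP, with geometries and harmonic frequencies of that level, as ideal gases at 298.15 K and 1 atm each; in this class two molecules meet at the saddle point. To the electronic barrier are added the changes in zero-point energy and thermal enthalpy and the entropy term, which is minus the temperature times the change in entropy. In free energy the barrier of this step reads 30.9 kcal/mol, in electronic energy 19.8 kcal/mol: they differ by the correction, +11.1 kcal/mol. +11.2 kcal/mol is the entropy term by itself: where two molecules moved and turned freely, one unit does so at the saddle point, and the rest has become vibration. Counted over 59 of the class's steps, the correction has a median of +12.3 kcal/mol; the middle four fifths reach from +10.4 kcal/mol to +13.9 kcal/mol; the step told here lies inside that range. To estimate a further step of this class, add 12.3 kcal/mol to its electronic barrier and expect to be within 1.9 kcal/mol, as for at least four in five counted steps. Applied here the rule yields 32.1 kcal/mol, the calculation 30.9 kcal/mol; that leaves 1.2 kcal/mol, which is inside the margin.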